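Which bonds change when the silylated, fluorine-bearing ring below rearranges, and how high is the barrier of that step?

As drawn, the reaction is `C[Si:8](C)(C)[C@@H:4]1[CH:3]=[CH:7][CH:5]=[C:2]1F>>C[Si:8](C)(C)[C@H:3]1[CH:4]=[C:2](F)[CH:5]=[CH:7]1`.

The reactant is a five-membered carbon ring with two double bonds, C3-C7 and C5-C2, linked by the single bond C7-C5. C4 is the saturated ring carbon: it bears one hydrogen and, through Si8, the trimethylsilyl group, a silicon with three methyl groups. Its two ring neighbours are C3, which carries a hydrogen, and C2, which carries the fluorine, so the fluorine-bearing carbon stands directly next to the carbon that holds silicon. C7 and C5 carry one hydrogen each.

Across the arrow the ring stays intact and the fluorine stays on C2. Silicon now stands on C3, the ring neighbour of C4 that carries no fluorine, and C3 is the saturated carbon of the product, with C4 lying between it and C2. The change is thus a shift of the silyl group by one ring position: Si8-C3 forms and Si8-C4 breaks.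

The ring bonds answer to this by plain valence. Taking up silicon leaves C3 with four single bonds, so C3-C7 drops to a single bond. Giving up silicon leaves C4 with a free valence, so C4-C2 rises to a double bond. C2 keeps four bonds in all, so C5-C2 drops to a single bond. C5 and C7 are then each short of one bond, so C7-C5 rises to a double bond. The product is again a five-membered ring with two double bonds, C4-C2 and C7-C5, linked by the single bond C5-C2.

No structure was relaxed in a solvent: each number there rests on single points at the gas-phase geometries and is set against the gas phase; energies are electronic, at B3LYP-D3(BJ)/def2-SVP, the barrier counted from the minimum at the reactant end of the path; 0.5 kcal/mol or less counts as about the same. For the passage of Si8 from C4 to C3 the calculation finds a barrier of 16.8 kcal/mol in the gas phase. For acetonitrile, the conductor-like model lowers the barrier by 0.6 kcal/mol; SMD lowers it by 0.7 kcal/mol. For toluene, the conductor-like model lowers the barrier by 0.3 kcal/mol; SMD lowers it by 0.3 kcal/mol: both count as about the same as in the gas phase. In the conductor-like model the barrier comes out about the same in acetonitrile and in toluene: 0.3 kcal/mol apart. Charges are IAO charges. The labelled atoms are Si8 and the ring carbons C2, C3, C4, C5 and C7: Si8-C3 forms, Si8-C4 breaks, C4-C2 rises to a double bond, C7-C5 rises to a double bond, C3-C7 drops to a single bond and C5-C2 drops to a single bond. At the transition state the labelled atoms bear about as much charge, signs aside, as at the reactant end of the path. In every 100 steps computed alike whose labelled atoms bear about as much charge, signs aside, at the transition state, acetonitrile in the conductor-like model lowers the barrier in 51, raises it in 16 and leaves it about the same in 33: this step belongs to the 51 with the lower barrier; in SMD acetonitrile lowers this step's barrier.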